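In `C[C:3]#[N+:7][CH2-:2]`, C3 carries a methyl group and is triply bonded to N7, which bears the positive charge; N7 is joined to C2, a methylene end with the negative charge. In `C[C:8](C)=[CH:9]C1CC1`, C8 carries two methyl groups and is double bonded to C9, and C9 carries one hydrogen and a cyclopropyl group. The drawn product is `C[C:3]1=[N:7][CH2:2][C:8](C)(C)[C@@H:9]1C1CC1`.

What changes between these drawings? C3-C9 is a new bond, C2-C8 is a new bond, C3-N7 drops to a double bond, and C9-C8 drops to a single bond. The atoms C3, N7, C2, C8 and C9 make up a five-membered ring in the product, which has no formal charges. C3 keeps its methyl group, C8 keeps both of its methyl groups, and C9 keeps the cyclopropyl group.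

As drawn, from left to right, this step is a 1,3-dipolar cycloaddition of a nitrile ylide to an alkene.

How high is the saddle point of this step above the two separated molecules, and where does the product lie? The saddle point and the minima on both sides were optimised at B3LYP-D3(BJ)/def2-SVP, and each of the other levels here is a single point on those geometries. Unless something else is named, an energy here is an electronic energy at B3LYP-D3(BJ)/def2-SVP in the gas phase and a barrier is counted from the separated molecules. For the climb to the saddle point, the optimised structures give a barrier of 7.6 kcal/mol at B3LYP-D3(BJ)/def2-SVP in the gas phase, in electronic energy, above the separated molecules. For the step from end to end, they give a -68.8 kcal/mol reaction energy at B3LYP-D3(BJ)/def2-SVP in the gas phase, in electronic energy, between the separate, relaxed molecules of the two sides.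

What becomes of these two numbers at PBE0-D3(BJ)/def2-TZVP? The single points come to a barrier of 8.7 kcal/mol at PBE0-D3(BJ)/def2-TZVP//B3LYP-D3(BJ)/def2-SVP in the gas phase, in electronic energy, above the separated molecules. From end to end, the calculation has a -74.9 kcal/mol reaction energy at PBE0-D3(BJ)/def2-TZVP//B3LYP-D3(BJ)/def2-SVP in the gas phase, in electronic energy, between the separate, relaxed molecules of the two sides. Going from B3LYP-D3(BJ)/def2-SVP to PBE0-D3(BJ)/def2-TZVP//B3LYP-D3(BJ)/def2-SVP, in electronic energy in the gas phase, raises the barrier, counted from the separated molecules, by 1.1 kcal/mol.

Two levels remain, and ωB97M-V/def2-TZVP is the next to ask about. Its single points yield a barrier of 10.6 kcal/mol at ωB97M-V/def2-TZVP//B3LYP-D3(BJ)/def2-SVP in the gas phase, in electronic energy, above the separated molecules. The two ends of the step are separated by a -76.8 kcal/mol reaction energy at ωB97M-V/def2-TZVP//B3LYP-D3(BJ)/def2-SVP in the gas phase, in electronic energy, between the separate, relaxed molecules of the two sides. Going from B3LYP-D3(BJ)/def2-SVP to ωB97M-V/def2-TZVP//B3LYP-D3(BJ)/def2-SVP, in electronic energy in the gas phase, raises the barrier, counted from the separated molecules, by 3.0 kcal/mol.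

And what of ωB97X-D/def2-TZVP, the last of the set? On these structures the saddle point stands at a barrier of 11.8 kcal/mol at ωB97X-D/def2-TZVP//B3LYP-D3(BJ)/def2-SVP in the gas phase, in electronic energy, above the separated molecules. The product side comes out with a -74.7 kcal/mol reaction energy at ωB97X-D/def2-TZVP//B3LYP-D3(BJ)/def2-SVP in the gas phase, in electronic energy, between the separate, relaxed molecules of the two sides. Going from B3LYP-D3(BJ)/def2-SVP to ωB97X-D/def2-TZVP//B3LYP-D3(BJ)/def2-SVP, in electronic energy in the gas phase, raises the barrier, counted from the separated molecules, by 4.2 kcal/mol.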